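Which groups sit on or next to the reacting atoms of `[CH2:5]=[S+:8][O-:2].C/[CH:9]=[CH:1]\c1ccncc1>>C[C@@H:9]1[O:2][S:8][CH2:5][C@@H:1]1c1ccncc1`? In the alkene, C9 and C1 are joined by the double bond. C9 carries a methyl group and one hydrogen. C1 carries a pyridine ring and one hydrogen, and that ring is joined to C1 through its carbon opposite the ring nitrogen. In the other partner, C5 is a methylene end with two hydrogens, S8 is bonded to C5 and O2 alone, and O2 is a terminal oxygen. The drawing puts a formal plus charge on S8 and a formal minus charge on O2. The methyl group and the pyridine ring are therefore the two substituents at the reacting atoms, one on each alkene carbon, and the sulfine brings none beyond the two hydrogens on C5.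

What kind of step is this?

The step drawn here, read from left to right, is a 1,3-dipolar cycloaddition of a sulfine (a thiocarbonyl oxide) to an alkene.

Which atoms of one partner meet which atoms of the other? Two bonds form. C5-C1 forms between the methylene end and the alkene carbon that bears the pyridine ring. O2-C9 forms between the terminal oxygen and the alkene carbon that bears the methyl group.

What becomes of the bonds already present? C5-S8 drops to a single bond, and C1-C9 drops to a single bond. S8-O2 is drawn as a single bond on both sides of the arrow. The formal charges on S8 and O2 are gone from the drawn product, which carries none.

What does the product look like? It is `C[C@@H:9]1[O:2][S:8][CH2:5][C@@H:1]1c1ccncc1`, a saturated ring of five atoms with one oxygen, one sulfur and three carbons. Going round it, O2 is bonded to S8, S8 to C5, C5 to C1, C1 to C9, and C9 back to O2. The methyl group stays on C9 and the pyridine ring stays on C1. Each of these two ring carbons keeps one hydrogen and is drawn as a stereocentre. The bonds of the pyridine ring stand on no list of change.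

What shape do the reacting atoms take on the way there? At the saddle point C5, C1, C9, O2 and S8 form a ring of five atoms, and the shape is exo.

How far a bond has come means the share that it has made of its change in Wiberg bond order between the path's two ends; energies are electronic, at B3LYP-D3(BJ)/def2-SVP, in the gas phase, counted from the complex of the two partners. This step's barrier is 18.4 kcal/mol and its reaction energy -36.7 kcal/mol. The saddle point has C5-C1 at 2.23 Å (bond order 0.37) and O2-C9 at 2.14 Å (bond order 0.33).

The 299 steps of its class, computed alike, have a median of 37% for how far the two forming bonds have come at the saddle point, and eight of ten lie between 33% and 39%; here it is 36% on the mean: this step lies inside that span. These steps split at their median reaction energy, -30.6 kcal/mol: the more downhill half has its saddle points at a median of 36%, the other half at 38%: in this class the bonds have come less far at the saddle points of the more downhill steps; this step is of the more downhill half. Beside two other classes computed alike, from the most downhill on, each with its median reaction energy and the median of how far the bonds have come at its saddle points: 166 steps of the kind an intramolecular Diels-Alder reaction: -36.3 kcal/mol, 35%; this step's own class, 299 steps: -30.6 kcal/mol, 37%; 632 steps of the kind an electrocyclic ring opening of a cyclobutenone to a vinylketene: -1.5 kcal/mol, 59%. A next step of this step's class has 4 points to allow for around the class's median: eight of ten or more of its steps keep within that; less far the more downhill that next step is. A basis as small as def2-SVP describes oxidised sulfur poorly. With the geometries unchanged, a better level, ωB97M-V/def2-TZVP, gives this step a barrier of 25.4 kcal/mol and a reaction energy of -32.3 kcal/mol. At ωB97M-V/def2-TZVP the median reaction energy for this step's class would be about -27 kcal/mol in place of -30.6 kcal/mol.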